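A methyl group, one hydrogen and a substituted phenyl ring sit at the reacting atoms of this step: `C[C:6](/[CH:7]=[N:4]/c1ccc(-c2ccccn2)cc1)=[N+:5]=[N-:2]>>C[c:6]1[cH:7][n:4](-c2ccc(-c3ccccn3)cc2)[n:2][n:5]1`.

As drawn, from left to right, this step is a ring closure of an alpha-diazoimine to a 1,2,3-triazole.

What is the molecule on the left? It is an open chain. C6 carries the methyl group and the diazo unit, in which N5 bears the positive formal charge and the terminal N2 the negative one. C6 is bonded to C7, a carbon with one hydrogen, and C7 is double-bonded to N4, the imine nitrogen.

What hangs on N4? A phenyl ring stands there, and at its para position sits a pyridine ring, joined through the carbon next to the pyridine nitrogen.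

What is the molecule on the right? It is a neutral triazole, with a five-membered ring of two carbons and three nitrogens and no formal charge on any atom. Its ring runs from C6 through C7, N4, N2 and N5 back to C6. N2 and N5 carry no substituent.

Which atoms meet? The chain N2, N5, C6, C7, N4 has N2 at one end and N4 at the other. One bond forms, N4-N2, and it closes the ring. No bond is lost. N2 has one neighbour on the left and two on the right; N4 has two on the left, C7 and the phenyl carbon, and three on the right.

What becomes of the bonds along the chain? N4-C7 and C6-N5 drop to single bonds, and C7-C6 gains double-bond character.

The geometries come from B3LYP-D3(BJ)/def2-SVP and stay the same at both levels; the energies are electronic, in the gas phase; each reaction energy is taken between the minima at the two ends of the path.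

For this step the calculation gives a reaction energy of -23.7 kcal/mol at M06-2X/def2-TZVP and of -26.2 kcal/mol at ωB97M-V/def2-TZVP: the reaction energy shifts by -2.5 kcal/mol.

Within the class, over 38 counted steps, shifts run from -2.6 kcal/mol to -2.3 kcal/mol in eight cases of ten, with a median of -2.5 kcal/mol; among those counted, this step lies inside that span.

For a further step in this class, the reaction energy at ωB97M-V/def2-TZVP is estimated as the one at M06-2X/def2-TZVP less 2.5 kcal/mol, give or take 0.2 kcal/mol, as far as that span reaches from the median; such a margin covers the move from one level to the other and says nothing of the error left at the second.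

On this step -23.7 kcal/mol less 2.5 kcal/mol gives -26.2 kcal/mol, which is the value computed at ωB97M-V/def2-TZVP to the tenth.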